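`C[C:3](F)=[C:6]=O.CCC[CH:5]=[O:8]`

I begin with what is drawn. C3 carries a fluorine and a methyl group, and it is double-bonded to C6, the central carbon of the ketene `C[C:3](F)=[C:6]=O`. C5 is the aldehyde carbon of `CCC[CH:5]=[O:8]`. It holds a hydrogen and a propyl chain, and it is double-bonded to O8. I have to make two bonds: C3-C5 and C6-O8. C3-C6 drops to a single bond, and C5-O8 drops to a single bond. The product `CCC[C@@H]1OC(=O)[C@@]1(C)F` has a four-membered ring.

I have two questions now. How high is the climb, and how much energy comes out?

I take the climb. The forecaster reasoned that the fluorine on C3 would make C6 a better target for the aldehyde oxygen. It expected the same fluorine to make C3 a poorer nucleophile toward C5. The forecaster thought the propyl chain would make C5 a poorer electrophile. The forecaster reasoned that the gas phase would give a polarised transition state no stabilisation.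

Then the energy released. The forecaster reasoned that trading two pi bonds for two new single bonds would pay strongly. It expected the four-membered ring and the quaternary carbon to take part of that back.

I commit to a convention here: energies are given in electronic energy at ωB97M-V/def2-TZVP//B3LYP-D3(BJ)/def2-SVP in the gas phase, unless something else is named, and a barrier is counted from the separated molecules. The calculation gives a 20.6 kcal/mol barrier in electronic energy above the separated molecules at ωB97M-V/def2-TZVP//B3LYP-D3(BJ)/def2-SVP in the gas phase. On that climb, the blind forecast of 33.0 kcal/mol for the barrier in electronic energy above the separated molecules at ωB97M-V/def2-TZVP//B3LYP-D3(BJ)/def2-SVP in the gas phase was 12.4 kcal/mol too high. The other end of the step comes out at a -46.6 kcal/mol reaction energy in electronic energy between the separate, relaxed molecules of the two sides at ωB97M-V/def2-TZVP//B3LYP-D3(BJ)/def2-SVP in the gas phase. The blind forecast of -25.0 kcal/mol for the reaction energy in electronic energy between the separate, relaxed molecules of the two sides at ωB97M-V/def2-TZVP//B3LYP-D3(BJ)/def2-SVP in the gas phase was 21.6 kcal/mol too high.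

That barrier is a bare electronic energy. I walk through the other kinds one at a time. Zero-point energy comes next, with a 21.5 kcal/mol barrier in electronic energy with zero-point energy above the separated molecules at ωB97M-V/def2-TZVP//B3LYP-D3(BJ)/def2-SVP in the gas phase. Enthalpy brings a 20.9 kcal/mol barrier in enthalpy above the separated molecules at ωB97M-V/def2-TZVP//B3LYP-D3(BJ)/def2-SVP in the gas phase.

The free energy of activation is the gap in Gibbs energy between the saddle point and the starting molecules, the quantity a rate equation takes. Here I get a 33.8 kcal/mol barrier in free energy (harmonic, 1 atm) above the separated molecules at ωB97M-V/def2-TZVP//B3LYP-D3(BJ)/def2-SVP in the gas phase. Treating the low modes after Grimme, I reach a 34.7 kcal/mol barrier in free energy (low modes after Grimme, 1 atm) above the separated molecules at ωB97M-V/def2-TZVP//B3LYP-D3(BJ)/def2-SVP in the gas phase. The standard state comes last. The harmonic treatment has a 31.9 kcal/mol barrier in free energy (harmonic, 1 M) above the separated molecules at ωB97M-V/def2-TZVP//B3LYP-D3(BJ)/def2-SVP in the gas phase. The Grimme treatment has a 32.8 kcal/mol barrier in free energy (low modes after Grimme, 1 M) above the separated molecules at ωB97M-V/def2-TZVP//B3LYP-D3(BJ)/def2-SVP in the gas phase.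

Now I hold the geometries fixed and change the level. The barrier in electronic energy above the separated molecules in the gas phase, always with the saddle point and the minima on both sides as optimised at B3LYP-D3(BJ)/def2-SVP, comes to 15.2 kcal/mol at B3LYP-D3(BJ)/def2-SVP, 14.0 kcal/mol at B3LYP-D3(BJ)/6-31G(d), 17.0 kcal/mol at M06-2X/6-31G(d), 20.5 kcal/mol at M06-2X/def2-TZVP and 20.6 kcal/mol at ωB97M-V/def2-TZVP. I take the shifts one by one. To begin, in electronic energy in the gas phase, the change from B3LYP-D3(BJ)/def2-SVP to B3LYP-D3(BJ)/6-31G(d)//B3LYP-D3(BJ)/def2-SVP lowers the barrier, counted from the separated molecules, by 1.2 kcal/mol. Next, in electronic energy in the gas phase, the change from B3LYP-D3(BJ)/def2-SVP to M06-2X/6-31G(d)//B3LYP-D3(BJ)/def2-SVP raises the barrier, counted from the separated molecules, by 1.8 kcal/mol. Last, in electronic energy in the gas phase, the change from B3LYP-D3(BJ)/def2-SVP to M06-2X/def2-TZVP//B3LYP-D3(BJ)/def2-SVP raises the barrier, counted from the separated molecules, by 5.3 kcal/mol.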